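`COc1cccc([CH2:8][CH2:4][O:2][C:6](SC)=[S:3])c1>>COc1cccc([CH:8]=[CH2:4])c1.CS[C:6](=[O:2])[SH:3]`

`CS[C:6](=[S:3])[O:2][CH2:4][CH2:8]CC#N>>CS[C:6]([SH:3])=[O:2].N#CC[CH:8]=[CH2:4]`

As drawn, from left to right, either reaction is a Chugaev elimination.

What stays the same in the 3-methoxyphenyl member and the cyanomethyl member is the reacting end of the molecule. Each starting material is a xanthate ester: O2 links the methylene carbon C4 to the thiocarbonyl carbon C6, and C6 also carries a double bond to S3 and a methylthio group. C4 is joined to C8, which carries H8. In each reaction H8 passes from C8 to S3, and the reacting atoms C8, H8, S3, C6, O2 and C4 form a ring of six atoms at the transition state. H8-S3 forms, H8-C8 breaks and C4-O2 breaks. C8-C4 rises to a double bond, O2-C6 rises to a double bond, and C6-S3 drops to a single bond.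

The one group that is changed sits on C8, an atom that loses its bond to H8. In the 3-methoxyphenyl member, C8 is bonded directly to a benzene ring with a methoxy group meta to the chain. In the cyanomethyl member, C8 is bonded to a methylene carrying a cyano group.

The small product is identical in each case: C6 now holds O2 as a carbonyl oxygen, the methylthio group, and S3 bearing the former H8. The other product is a terminal alkene, with C4 as its methylene end and the changed group still on C8.

The zero of both barriers is the reactant at its lowest located minimum; electronic energy and the level B3LYP-D3(BJ)/def2-SVP hold for every barrier here; one set of geometries, from the gas phase, serves both media; a gap is called only where it is larger than 1.0 kcal/mol.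

In the gas phase the calculation gives 37.8 kcal/mol for the 3-methoxyphenyl member and 41.0 kcal/mol for the cyanomethyl member; the 3-methoxyphenyl member's is the lower by 3.2 kcal/mol.

In a conductor-like polarizable continuum model of toluene one finds a barrier of 37.0 kcal/mol for the 3-methoxyphenyl member and of 40.4 kcal/mol for the cyanomethyl member; the gap is 3.4 kcal/mol, and the lower barrier is the 3-methoxyphenyl member's.

The barriers move by -0.8 kcal/mol for the 3-methoxyphenyl member and by -0.6 kcal/mol for the cyanomethyl member between the gas phase and the conductor-like model of toluene; the gap, the cyanomethyl member's barrier less the 3-methoxyphenyl member's, goes from +3.2 kcal/mol to +3.4 kcal/mol: a move of 0.2 kcal/mol.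

With 75 pairs of 92 reactions of this class counted, a single barrier moves by a median of 0.8 kcal/mol, the gap of a pair by a median of 0.3 kcal/mol, signs left aside; eight of ten gaps keep within 0.6 kcal/mol; counted over the 56 pairs whose gap is called in the gas phase: the same order in the conductor-like model of toluene in 51, the other order in none, too close to call in 5; the count holds this pair too.

Should a further pair of this class come up, the gap in the gas phase stands for the gap in the conductor-like model of toluene, give or take 0.6 kcal/mol in eight cases of ten; a barrier by itself moves by 0.8 kcal/mol in the median, at least twice as far as a gap (0.3 kcal/mol); none of these numbers says how accurate the continuum model is.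

For this pair the gap's move is 0.2 kcal/mol: within the 0.6 kcal/mol of eight in ten; the pair's order holds: the 3-methoxyphenyl member has the lower barrier in the gas phase and in the conductor-like model of toluene.

How often such an estimate holds was counted on some computed cases of the class; for further cases it may hold less often.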